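How far apart do two calculations place the barrier of the step below, and what may be allowed for on a next step of its class? In `C[CH2:4][OH:8].C/[N:3]=[CH:6]/c1cccc(C#N)c1>>C[CH:4]=[O:8].C[NH:3][CH2:6]c1cccc(C#N)c1`, the reacting carbon C4 bears a methyl group beside the oxygen O8, the reacting carbon C6 bears a phenyl ring with a cyano group at its meta position, and N3 bears a methyl group. As drawn, from left to right, this step is an uncatalysed transfer of two hydrogens from an alcohol to an imine. The alcohol `C[CH2:4][OH:8]` is ethanol, with H8 on O8 and H4 on C4. The imine `C/[N:3]=[CH:6]/c1cccc(C#N)c1` has its double bond between C6 and N3. H4-C4 and O8-H8 break, while H4-C6 and H8-N3 form. C4-O8 rises to a double bond, and C6-N3 drops to a single bond. In the products, C4 is the carbonyl carbon of acetaldehyde `C[CH:4]=[O:8]`, and N3 bears the former H8 in the secondary amine `C[NH:3][CH2:6]c1cccc(C#N)c1`, whose C6 is a methylene carbon bearing the former H4. The geometries come from B3LYP-D3(BJ)/def2-SVP; the barriers, electronic energies in the gas phase, count from the separated molecules. From M06-2X/def2-TZVP to ωB97M-V/def2-TZVP this step's barrier goes from 30.5 kcal/mol to 30.1 kcal/mol: by -0.4 kcal/mol. In its class the 188 steps computed alike have a median move of -0.1 kcal/mol; eight of ten moves range from -0.7 kcal/mol to +0.3 kcal/mol: this step lies inside that span. The class's median move, -0.1 kcal/mol, is slight, and the allowance is what counts; what carries over to a next step computed alike is the barrier at M06-2X/def2-TZVP plus the class's median, with an allowance of 0.6 kcal/mol, as an estimate of the barrier at ωB97M-V/def2-TZVP: among the steps counted the allowance covered eight of ten or more. If nothing is added, this step's barrier at M06-2X/def2-TZVP is 0.4 kcal/mol off the one at ωB97M-V/def2-TZVP; adding the median gives 30.4 kcal/mol and leaves 0.3 kcal/mol: within the allowance. This step does not belong to the 188 steps counted.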